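Notes for later, on this one step. Start at the reactant end, where every bond still stands as drawn: `N#C[C:7](=[CH2:1])[CH-:3][N+:4]#[C:6]c1ccoc1>>N#C[C:7]1=[CH:3][N:4]=[C:6](c2ccoc2)[CH2:1]1`.

On the left the atoms form an open chain: C1, C7, C3, N4, C6. C1 is a methylene end, double-bonded to C7. C7 carries the cyano group and is also joined to C3. C3 has one hydrogen and the formal negative charge. C3 is bonded to N4, which has the formal positive charge and a triple bond to C6. C6 carries the furan ring.

As drawn, from left to right, this step is a 1,5-electrocyclisation of a C-vinyl nitrile ylide.

On the right, C6 and C1 are bonded, so a ring closes. The new ring has five members. Going round it: C1, C7, C3, N4, C6. C1 is still a methylene, now with single bonds on both sides. C3 keeps its hydrogen, C7 keeps the cyano group and C6 keeps the furan ring. Both formal charges are gone.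

As drawn, C6-C1 is the one new bond. C3-C7 rises to a double bond and C7-C1 drops to a single bond. C6-N4 is drawn triple on the left and double on the right.

Two conventions go down here for the numbers below. Unless the sentence names something else, read every energy as electronic energy at B3LYP-D3(BJ)/def2-SVP in the gas phase and every barrier as measured from the minimum at the reactant end of the path. The bond orders are of Wiberg's kind, in the IAO basis.

Now along the path. The atoms to look at on the climb are C6 and C1. 25% into the stretch of the path in which the bonds change, the electronic energy at B3LYP-D3(BJ)/def2-SVP in the gas phase stands at 10.6 kcal/mol above the minimum at the reactant end of the path; C6-C1 is 2.53 Å long (bond order 0.26).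

Where does the transition state lie? The transition state comes at 33% of the stretch of the path in which the bonds change.

How high is the top of the climb? The calculation finds a barrier of 11.0 kcal/mol at B3LYP-D3(BJ)/def2-SVP in the gas phase, in electronic energy, above the minimum at the reactant end of the path. Beside it stands a barrier of 8.6 kcal/mol at ωB97M-V/def2-TZVP//B3LYP-D3(BJ)/def2-SVP in the gas phase, in electronic energy, above the minimum at the reactant end of the path.

Judged by the bond change, what kind of transition state is this? Judged by how far the bond change has come at the transition state, 25% (under 40% early, over 60% late), the transition state is early; the per cent of the stretch says where it lies on the way, which is another measure.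

How many separate phases of bond change are there to keep track of here? Along the path the bonds change in one stage.

Where on the stretch does C6-C1 pass the middle of its change? C6-C1 reaches half of its change at 51% of the stretch of the path in which the bonds change.

How long is C6-C1 further along the stretch? 74% into the stretch of the path in which the bonds change, the electronic energy at B3LYP-D3(BJ)/def2-SVP in the gas phase stands at 7.3 kcal/mol below the minimum at the reactant end of the path; C6-C1 is 1.94 Å long (bond order 0.80).

At 74% of that stretch the path is not yet at its end: the energy there lies 37.6 kcal/mol above the minimum at the product end of the path. The step as a whole comes out with a reaction energy of -44.9 kcal/mol at B3LYP-D3(BJ)/def2-SVP in the gas phase, in electronic energy, between the minima at the two ends of the path. B3LYP-D3(BJ)/def2-SVP puts this step's reaction energy too high: on the same geometries ωB97M-V/def2-TZVP gives -52.2 kcal/mol.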